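As drawn, the reacting chain in `C[C:5]#[N+:9][N-:3][C:7](c1ccncc1)=[O:1]>>C[c:5]1[n:9][n:3][c:7](-c2ccncc2)[o:1]1` carries a methyl group at one end and a pyridine ring next to the other end. As drawn, from left to right, this step is a ring closure of an N-acyl nitrile imine to a 1,3,4-oxadiazole.

The reactant is a neutral molecule whose reacting atoms form an open chain of five: C5, N9, N3, C7 and O1. C5 bears the methyl group and is triply bonded to N9, which carries a formal positive charge. N9 is singly bonded to N3, which carries a formal negative charge. N3 is singly bonded to C7, the carbon of a carbonyl group whose oxygen is O1. The third substituent on C7 is the pyridine ring, attached through the ring carbon opposite the ring nitrogen. None of the five reacting atoms bears a hydrogen.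

The two ends of the chain are joined: C5-O1 forms, and it is the one new bond in the drawing. No bond breaks as drawn. Read in a Kekulé form of the product, the triple bond C5-N9 becomes a double bond. N3-C7 rises to a double bond. C7-O1 drops to a single bond. The product is a neutral five-membered ring of one oxygen, two nitrogens and two carbons, with both formal charges gone. Its ring oxygen O1 now links C5 and C7, which keep the methyl group and the pyridine ring respectively.

Counted from the reactant at its lowest located minimum: electronic energies, gas phase, geometries from B3LYP-D3(BJ)/def2-SVP throughout. At B3LYP/def2-SVP this step's barrier is 8.0 kcal/mol, at B3LYP-D3(BJ)/def2-SVP 7.1 kcal/mol: a move by -0.9 kcal/mol. In its class, 97 steps computed alike, the same change comes to -1.1 kcal/mol in the median and to between -1.2 kcal/mol and -0.8 kcal/mol in eight of ten: this step lies inside that span. For a next step of this class computed alike: add the class's median to the barrier at B3LYP/def2-SVP and allow for 0.3 kcal/mol: in eight of ten or more of these steps the sum lay that near the barrier at B3LYP-D3(BJ)/def2-SVP. For this step too the sum came within the allowance: 6.9 kcal/mol, 0.2 kcal/mol from its barrier at B3LYP-D3(BJ)/def2-SVP; with nothing added the two barriers lie 0.9 kcal/mol apart; this step is itself among the 97 steps counted.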